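Two bonds have to be made in `COC(=O)[N:5]=[N+:3]=[N-:7].C[CH:1]=[CH2:6]>>COC(=O)[N:5]1[N:3]=[N:7][C@H:1](C)[CH2:6]1`: N5-C6 and N7-C1 form. C6-C1 and N5-N3 each drop to a single bond, and we end with a five-membered ring of N5, N3, N7, C1 and C6. That drawing is the methyl member, with the methyl group on C1.

Now we make one change at the board. The partner becomes `[CH2:6]=[CH:1]NC(C)=O`, the acetamido member, with the acetamido group on C1 in place of the methyl group. C1 is an atom that gains a bond in this step, and the change sits directly on it, while C6 stays a methylene end. We have two questions. What does the swap do to the barrier? And what happens at each of the new bonds, the one at C1 and the one at C6?

For energies, here the level is ωB97M-V/def2-TZVP//B3LYP-D3(BJ)/def2-SVP in the gas phase, energies are told in electronic energy and a barrier is measured from the separated molecules, save where something else is named. In the calculation, from the methyl member to the acetamido member the barrier in electronic energy above the separated molecules at ωB97M-V/def2-TZVP//B3LYP-D3(BJ)/def2-SVP in the gas phase goes up by 4.1 kcal/mol, from 21.1 kcal/mol to 25.2 kcal/mol.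

Now we look at the two transition states. The group stands on C1. The bond to ask about next is N7-C1. What distance do the optimised structures have for it? N7-C1 at the transition state of the acetamido member, 2.24 Å, is longer than that bond at the transition state of the methyl member, 2.15 Å. How far has that bond come in each member? For that we need a measure: by bond order is meant the Wiberg bond order in the IAO basis, at B3LYP-D3(BJ)/def2-SVP. On that measure, the share of its change in bond order that N7-C1 has made at the transition state of the methyl member, 36%, and that at the transition state of the acetamido member, 33%, are about the same.

We cross over to the methylene end. At C6, the computed structures tell us that N5-C6 at the transition state of the methyl member, 2.17 Å, is longer than that bond at the transition state of the acetamido member, 2.07 Å. As for its progress, N5-C6 has covered 32% of the way to its product bond order at the transition state of the methyl member, and N5-C6 has covered 37% of the way to its product bond order at the transition state of the acetamido member.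

Let us set each member's two bonds side by side. N5-C6 at the transition state of the methyl member, 2.17 Å, and N7-C1, 2.15 Å, are about the same, and N5-C6 at the transition state of the acetamido member, 2.07 Å, is shorter than N7-C1, 2.24 Å. In terms of bond order, N5-C6 and N7-C1 are about equally far along at the transition state of the acetamido member. Where on the path do these saddle points sit? The transition state is early in both members. And where does each step end? For the ring products we have that the reaction energy in electronic energy between the separate, relaxed molecules of the two sides at ωB97M-V/def2-TZVP//B3LYP-D3(BJ)/def2-SVP in the gas phase for the methyl member, -32.2 kcal/mol, is lower than that for the acetamido member, -28.2 kcal/mol.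

We come back to the one change on C1. Does the N7-C1 distance at the transition state go along with the barrier in this pair?

In this pair the lower barrier in electronic energy above the separated molecules at ωB97M-V/def2-TZVP//B3LYP-D3(BJ)/def2-SVP in the gas phase goes with the shorter N7-C1 distance at the transition state.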